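Question: for the step `N/[N:8]=[C:9](\O)[CH2:4][CH2:6]O>>N[N:8]([C:9](O)=[CH2:4])[CH2:6]O`, how high is the barrier, how long are the two forming and breaking bonds at the saddle point, and where does the transition state lie between the two sides?

The forecaster thought at once of a shift of a saturated carbon across a unit of three atoms. It reasoned, mistakenly, that the migrating carbon would have to bridge both termini at the same moment with a single lobe; a carbon can also use both lobes of a p orbital and migrate with inversion, which orbital symmetry allows. From its single-lobe premise the forecaster judged that orbital symmetry should disfavour such a thermal shift, and it expected a transition state high in energy for that reason. The forecaster thought that the two hydroxyl groups might help somewhat, but it reasoned that neither could make the migration cheap. Its barrier guess was the value it thought typical of forbidden carbon shifts of this kind. On the geometry, the forecaster argued that the product should be somewhat less stable than the reactant, which it thought would nudge the saddle point toward the product side. The forecaster nevertheless pictured an essentially symmetric arrangement, with the migrating carbon expected to be roughly equidistant from both termini. It expected the breaking bond to be stretched beyond a normal single bond, and it expected the forming bond to be slightly longer than the breaking one. The position it guessed was central.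

Now the structures as drawn. In the reactant `N/[N:8]=[C:9](\O)[CH2:4][CH2:6]O`, C6 bears a hydroxyl group and is bonded to the methylene carbon C4, which is bonded to C9. C9 carries a hydroxyl group and a double bond to N8, and N8 carries the amino group. In the product `N[N:8]([C:9](O)=[CH2:4])[CH2:6]O`, C6 sits on N8. Between the two drawings C6-N8 forms and C6-C4 breaks, C4-C9 rises to a double bond, and C9-N8 drops to a single bond. The reacting atoms C6, C4, C9 and N8 form a ring of four atoms at the saddle point.

The geometry of that ring comes next: the calculation gives 2.30 Å for C6-N8 and 2.62 Å for C6-C4 at the transition state. For what follows, charges are IAO charges and bond orders are Wiberg bond orders in the IAO basis, at B3LYP-D3(BJ)/def2-SVP on the data set's geometries. The calculation gives C6-N8 with a bond order of 0.30 at the transition state and C6-C4 with a bond order of 0.32. In the three-atom unit it gives C4-C9 with a bond order of 1.38 and C9-N8 with a bond order of 1.46. On how far each has come: C6-N8 has made 30% of its change in bond order, and C6-C4 has made 69% of its change in bond order. On the pair: on average the two forming and breaking bonds stand at 49% of their change in bond order. The charges the calculation gives include a charge of 0.03 e on C6 and a charge of -0.50 e on C4.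

The question of height remains, and for it energies are given in electronic energy at B3LYP-D3/TZVP in the gas phase, unless something else is named, and a barrier is counted from the reactant as the data set optimised it on its own. The saddle point and the energies, at B3LYP-D3/TZVP, come from the RGD1 data set, which assigned the saddle point to this reaction with a trained classifier and reports no path followed from it at a DFT level; ours, on the data set's geometries, are the bond orders and charges, at B3LYP-D3(BJ)/def2-SVP. The calculation gives an 85.2 kcal/mol barrier in electronic energy at B3LYP-D3/TZVP in the gas phase (above the reactant as the data set optimised it on its own). Between the two sides it gives a reaction energy of 17.2 kcal/mol in electronic energy at B3LYP-D3/TZVP in the gas phase (between the molecules of the two sides, each as the data set optimised it on its own). For the way back it gives a reverse barrier in electronic energy at B3LYP-D3/TZVP in the gas phase (above the product as the data set optimised it on its own) that comes to 68.0 kcal/mol.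

The verdicts, item by item. On the barrier: the blind forecast of 52.0 kcal/mol for the barrier in electronic energy at B3LYP-D3/TZVP in the gas phase (above the reactant as the data set optimised it on its own) was 33.2 kcal/mol too low. On the forming bond: the blind forecast of 2.10 Å for C6-N8 at the transition state was 0.20 Å too short. On the breaking bond: the forecast of 2.05 Å for C6-C4 was 0.57 Å too short. On the position of the saddle point: the blind forecast that the transition state would be central holds: the transition state is central.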